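Start with what the drawing shows. The alkene `[CH2:7]=[C:4](C)C1CC1` has a double bond between C4 and C7. C4 carries a methyl group and a cyclopropyl ring, while C7 is a plain methylene end. The partner is the peracid `C[C:1](=[O:9])[O:5][OH:10]`, in which the carbonyl carbon C1 bears the carbonyl oxygen O9 and the chain O5, O10, H10. To reach the epoxide `C[C@@:4]1(C2CC2)[CH2:7][O:10]1` and the acid `C[C:1](=[O:5])[OH:9]`, O10 has to be handed over to the alkene. C7-O10 forms and C4-O10 forms, which closes the three-membered ether ring. O10-O5 breaks, O10-H10 breaks, and H10-O9 forms, so the hydrogen ends up on what was the carbonyl oxygen. C7-C4 drops to a single bond, as does C1-O9, while C1-O5 rises to a double bond.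

The forecaster reasoned that the oxygen being delivered acts as an electrophile. It reasoned that methyl and cyclopropyl both push electrons toward the double bond, and that the ring should steady positive charge growing at C4. The barrier was therefore expected to lie under that of an unsubstituted terminal alkene. The forecaster thought that the plain acetyl group gives the oxidant no extra activation, so it expected a barrier in the middle range. For the reaction energy, the forecaster argued that a weak oxygen-oxygen bond and a pi bond would be traded for two strong carbon-oxygen bonds. It expected the small ring to take back part of that gain, and the overall balance should still be strongly exothermic.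

Now a convention is needed: barriers are counted from the separated molecules; unless something else is named they are given in electronic energy, in the gas phase, at ωB97M-V/def2-TZVP//B3LYP-D3(BJ)/def2-SVP. On that footing the saddle point stands at a 20.9 kcal/mol barrier in electronic energy above the separated molecules at ωB97M-V/def2-TZVP//B3LYP-D3(BJ)/def2-SVP in the gas phase. The blind forecast of 15.0 kcal/mol for the barrier in electronic energy above the separated molecules at ωB97M-V/def2-TZVP//B3LYP-D3(BJ)/def2-SVP in the gas phase was 5.9 kcal/mol too low. The two sides of the equation are separated by a reaction energy of -52.1 kcal/mol in electronic energy between the separate, relaxed molecules of the two sides at ωB97M-V/def2-TZVP//B3LYP-D3(BJ)/def2-SVP in the gas phase. As to that energy balance, the blind forecast of -50.0 kcal/mol for the reaction energy in electronic energy between the separate, relaxed molecules of the two sides at ωB97M-V/def2-TZVP//B3LYP-D3(BJ)/def2-SVP in the gas phase was 2.1 kcal/mol too high.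

The same saddle point carries other numbers once the kind of energy changes. For the vibrational ground level, going from electronic energy to electronic energy with zero-point energy at B3LYP-D3(BJ)/def2-SVP in the gas phase moves the barrier, counted from the separated molecules, by 0.2 kcal/mol, which counts as about the same. One step on, going from electronic energy to enthalpy at B3LYP-D3(BJ)/def2-SVP in the gas phase moves the barrier, counted from the separated molecules, by 0.1 kcal/mol, which counts as about the same. The free energy is a different matter: going from electronic energy to free energy (harmonic, 1 atm) at B3LYP-D3(BJ)/def2-SVP in the gas phase raises the barrier, counted from the separated molecules, by 10.8 kcal/mol. The result is a 31.7 kcal/mol barrier in free energy (harmonic, 1 atm) above the separated molecules at ωB97M-V/def2-TZVP//B3LYP-D3(BJ)/def2-SVP in the gas phase. With the other standard state the calculation gives a 29.8 kcal/mol barrier in free energy (harmonic, 1 M) above the separated molecules at ωB97M-V/def2-TZVP//B3LYP-D3(BJ)/def2-SVP in the gas phase.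

Soft vibrations can also be handled after Grimme: the entropy of each vibration is placed between that of a harmonic oscillator and that of a free rotor, closer to the rotor the softer the vibration, while zero-point energy and enthalpy stay harmonic. Treated this way the step has a 33.0 kcal/mol barrier in free energy (low modes after Grimme, 1 atm) above the separated molecules at ωB97M-V/def2-TZVP//B3LYP-D3(BJ)/def2-SVP in the gas phase. Changing the standard state here leaves a 31.1 kcal/mol barrier in free energy (low modes after Grimme, 1 M) above the separated molecules at ωB97M-V/def2-TZVP//B3LYP-D3(BJ)/def2-SVP in the gas phase.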